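Which bonds have to be made and which broken in `COC(=O)C[C:1]1=[CH:8][C@@H:6]2O[C@H:9]1[CH:2]=[CH:7]2>>COC(=O)C[C:1]#[CH:8].o1[cH:6][cH:7][cH:2][cH:9]1`? Start with the breaks: C6-C8 and C9-C1 break in the same step. No new bond forms between atoms that stood apart.

Now read the reactant `COC(=O)C[C:1]1=[CH:8][C@H:6]2[CH:7]=[CH:2][C@@H:9]1O2` atom by atom. C1 bears the side chain, a methylene group that leads to the methyl ester, and a double bond joins it to C8, which carries one hydrogen. C8 is bonded to the bridgehead C6, and C1 is bonded to the bridgehead C9. The two bridgeheads are tied by one oxygen atom and by a carbon pair, C7 and C2, which have a double bond of their own. How many rings do you count? The six carbons make a six-membered ring, and the oxygen bridge divides it into two five-membered rings that share the oxygen and both bridgeheads.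

What do you get when you cut C6-C8 and C9-C1? Keep your eye on the oxygen: it stays on C6 and C9, and with C7 and C2 those carbons make a five-membered ring, the furan `c1ccoc1`. The other fragment keeps C1 and C8 with the side chain: this is the alkyne `C#CCC(=O)OC`, and its ester group is untouched.

Now count the bonds in each fragment. Each of C6 and C9 gives up one bond to carbon and makes it up toward its neighbour in the ring: C6-C7 rises to a double bond and C2-C9 rises to a double bond, while C7-C2 drops to a single bond. C1 and C8 each give up one bond as well, and they make it up between themselves: C1-C8 rises to a triple bond.

How high is the saddle point on the way to the two fragments?

Each number in a solvent rests on single points at the gas-phase geometries, in electronic energy at B3LYP-D3(BJ)/def2-SVP, and is set against the gas phase; the barrier is counted from the minimum at the reactant end of the path; up to 0.5 kcal/mol counts as about the same. For this step the calculation gives a barrier of 36.3 kcal/mol in the gas phase. In acetonitrile the conductor-like model raises the barrier by 0.8 kcal/mol and SMD raises it by 1.5 kcal/mol. In toluene the conductor-like model raises the barrier by 0.4 kcal/mol and SMD raises it by 1.3 kcal/mol: the first counts as about the same as in the gas phase. Between the two solvents in the conductor-like model the barrier differs by 0.4 kcal/mol, which counts as about the same. By charge is meant the IAO charge. The labelled atoms are the alkene carbons C1 and C8, the alkene carbons C2 and C7, and the bridgeheads C6 and C9; at them C6-C8 and C9-C1 break, C6-C7 and C2-C9 rise to double bonds, C7-C2 drops to a single bond and C1-C8 rises to a triple bond. Signs aside, the labelled atoms bear 0.11 e more charge at the transition state than at the reactant end of the path. Take 100 steps computed alike whose labelled atoms bear over 0.10 e more charge, signs aside, at the transition state: acetonitrile in the conductor-like model lowers the barrier in 64 of them, leaves it about the same in 20 and raises it in 16; this step is among the 16 with the higher barrier; in SMD acetonitrile raises this step's barrier.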